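The question is how far along its path the saddle point of the step `[BH3-:3][NH3+:9].C[N:5]=[CH2:8]>>[BH2:3][NH2:9].C[NH:5][CH3:8]` lies, and where that places the step among the others of its class.

H9-N5 forms, H3-C8 forms, H9-N9 breaks and B3-H3 breaks. The step drawn here, read from left to right, is a transfer of two hydrogens from an amine borane to an imine.

The amine borane `[BH3-:3][NH3+:9]` carries nothing but hydrogens on its two heavy atoms. B3 bears H3 and two further hydrogens, N9 bears H9 and two further hydrogens, and a single bond joins B3 to N9. As drawn, B3 has a formal negative charge and N9 a formal positive charge, and the molecule is neutral overall.

The imine `[CH2:8]=[N:5]C` has a double bond between C8 and N5. C8 bears two hydrogens and no other group, and N5 bears one methyl group. That methyl group is the one substituent on the reacting atoms of either partner that is something other than hydrogen. It stands on N5, the atom that takes up H9, while C8, the atom that takes up H3, carries hydrogens alone.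

Two hydrogens therefore change partners: H9 passes from nitrogen N9 to nitrogen N5, and H3 passes from boron B3 to carbon C8. C8-N5 drops to a single bond in the same step. B3 goes from four bonded atoms to three, and N9 likewise from four to three, while N5 goes from two bonded atoms to three and C8 from three to four.

On the right of the arrow stands `[BH2:3][NH2:9]`, in which B3 and N9 bear two hydrogens each and the formal charges of the left side are gone. B3-N9 is drawn as a single bond on both sides of the arrow. Beside it stands `C[NH:5][CH3:8]`, in which N5 bears the former H9, the original methyl group and C8. C8 now bears the former H3 beside its two hydrogens, so it has become a second methyl group on N5.

The position of the saddle point is read from how far the four forming and breaking bonds have come there.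

Counted from the complex of the two partners, the energies are electronic, at B3LYP-D3(BJ)/def2-SVP in the gas phase; how far a bond has come is measured by the share made of its change in Wiberg bond order from end to end of the path. 17.7 kcal/mol is the barrier, -21.0 kcal/mol the reaction energy. At the saddle point H9-N5 measures 1.34 Å (bond order 0.40), H3-C8 measures 1.55 Å (bond order 0.32), H9-N9 measures 1.25 Å (bond order 0.50) and B3-H3 measures 1.34 Å (bond order 0.62). At the saddle point the four forming and breaking bonds have come 36% of their way on the mean; its class, 36 steps computed alike, has a median of 38%, with eight of ten from 36% to 41%: this step lies at the lower edge of that span. Cut in two at their median reaction energy, -19.1 kcal/mol, these steps part so: the more downhill half has its saddle points at a median of 38%, the other half at 38%: in this class the two halves do not part clearly; this step is of the more downhill half. Three classes, computed alike and ordered by their median reaction energies, each with that median and, behind it, the median of how far the bonds have come at its saddle points: a 1,3-dipolar cycloaddition of a sulfine (a thiocarbonyl oxide) to an alkyne, 405 steps: -57.5 kcal/mol, 30%; this step's class, 36 steps: -19.1 kcal/mol, 38%; a loss of dihydrogen from a five-membered ring (a 1,4-elimination across the ring), 128 steps: +10.1 kcal/mol, 47%. At the more reliable ωB97M-V/def2-TZVP the median reaction energy for the 1,3-dipolar cycloaddition of a sulfine to an alkyne would be about -50 kcal/mol in place of -57.5 kcal/mol.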